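The ring in which the bonds change has five atoms at the saddle point, and the drawn reaction names them: `c1csc([C:6]#[N+:8][O-:2])c1.C/[CH:4]=[CH:9]\Br>>C[C@H:4]1[O:2][N:8]=[C:6](c2cccs2)[C@H:9]1Br`. On the left, O2, N8 and C6 are joined in a chain in `[O-:2][N+:8]#[C:6]c1cccs1`, with the sulfur ring on C6. Also on the left, C4 and C9 are the two ends of the double bond in `C/[CH:4]=[CH:9]\Br`, with the methyl group on C4 and bromine on C9. As drawn, from left to right, this step is a 1,3-dipolar cycloaddition of a nitrile oxide to an alkene. Two new bonds close the product ring: C6-C9 and O2-C4. C9-C4 drops to a single bond, and C6-N8 drops from triple to double as drawn.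

A synthetic chemist reading this wants the height of the climb, and here that height comes with a level attached. The saddle point and the minima on both sides were optimised at B3LYP-D3(BJ)/def2-SVP; every other level below is a single point on those geometries. How high is the barrier at each level? And how far does each one stand from the value at the level of the geometry? Unless the sentence names something else, read every energy as electronic energy at B3LYP-D3(BJ)/def2-SVP in the gas phase and every barrier as measured from the separated molecules.

The saddle point carries a 10.2 kcal/mol barrier at B3LYP-D3(BJ)/def2-SVP in the gas phase, in electronic energy, above the separated molecules. The first single point brings a 19.0 kcal/mol barrier at B3LYP/def2-SVP//B3LYP-D3(BJ)/def2-SVP in the gas phase, in electronic energy, above the separated molecules. A second one gives a 10.8 kcal/mol barrier at PBE0-D3(BJ)/def2-SVP//B3LYP-D3(BJ)/def2-SVP in the gas phase, in electronic energy, above the separated molecules. Of the remaining pair, one level brings a 14.0 kcal/mol barrier at M06-2X/6-31G(d)//B3LYP-D3(BJ)/def2-SVP in the gas phase, in electronic energy, above the separated molecules. The other gives a 17.8 kcal/mol barrier at M06-2X/def2-TZVP//B3LYP-D3(BJ)/def2-SVP in the gas phase, in electronic energy, above the separated molecules.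

Now the product, with the methyl group on C4 and bromine on C9. The step as a whole comes to a reaction energy of -44.7 kcal/mol at B3LYP-D3(BJ)/def2-SVP in the gas phase, in electronic energy, between the separate, relaxed molecules of the two sides. The first single point brings a reaction energy of -36.7 kcal/mol at B3LYP/def2-SVP//B3LYP-D3(BJ)/def2-SVP in the gas phase, in electronic energy, between the separate, relaxed molecules of the two sides. The second gives a reaction energy of -50.5 kcal/mol at PBE0-D3(BJ)/def2-SVP//B3LYP-D3(BJ)/def2-SVP in the gas phase, in electronic energy, between the separate, relaxed molecules of the two sides. The remaining pair brings a reaction energy of -54.3 kcal/mol at M06-2X/6-31G(d)//B3LYP-D3(BJ)/def2-SVP in the gas phase, in electronic energy, between the separate, relaxed molecules of the two sides, and then a reaction energy of -47.2 kcal/mol at M06-2X/def2-TZVP//B3LYP-D3(BJ)/def2-SVP in the gas phase, in electronic energy, between the separate, relaxed molecules of the two sides.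

Back to the climb, and to the gap between each level and the level of the geometry. What does the dispersion term do to the barrier? Here, at B3LYP-D3(BJ)/def2-SVP, in electronic energy, the D3(BJ) dispersion term lowers the barrier, counted from the separated molecules, by 8.8 kcal/mol. Next in line, in electronic energy in the gas phase, the change from B3LYP-D3(BJ)/def2-SVP to PBE0-D3(BJ)/def2-SVP//B3LYP-D3(BJ)/def2-SVP moves the barrier, counted from the separated molecules, by 0.6 kcal/mol: the two values count as about the same. Then comes the remaining pair: in electronic energy in the gas phase, the change from B3LYP-D3(BJ)/def2-SVP to M06-2X/6-31G(d)//B3LYP-D3(BJ)/def2-SVP raises the barrier, counted from the separated molecules, by 3.8 kcal/mol. And for the final level, in electronic energy in the gas phase, the change from B3LYP-D3(BJ)/def2-SVP to M06-2X/def2-TZVP//B3LYP-D3(BJ)/def2-SVP raises the barrier, counted from the separated molecules, by 7.6 kcal/mol.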